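`c1coc(/[CH:2]=[CH:5]\[CH2:4][SiH3:3])c1`

At silicon, Si3-C2 has to be made and Si3-C4 has to be broken. Here is the step on the board: `c1coc(/[CH:2]=[CH:5]\[CH2:4][SiH3:3])c1>>c1coc([C@@H:2]([SiH3:3])[CH:5]=[CH2:4])c1`. The step drawn here, read from left to right, is a 1,3-silyl shift of an allylsilane. Let us read the left side atom by atom. The furan ring carries a chain of three carbons, attached through C2. C2 is joined by a double bond to C5, C5 is joined by a single bond to the methylene carbon C4, and C4 carries the silyl group, with Si3 at its centre. On the right side the furan ring still stands on C2, and C2 now holds Si3 as well. C5-C2 drops to a single bond, and C4-C5 rises to a double bond, which leaves a terminal vinyl group on C2. No hydrogen moves: C2 and C5 hold one each on both sides, and C4 holds two. C2 is a stereocentre in the right-hand structure as drawn. Two matters stay open for us, and we take them up as we walk along the path: where the transition state lies, and how the changes at Si3 are shared out between its two carbons.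

We need our conventions on the board now: what follows is electronic energy at B3LYP-D3(BJ)/def2-SVP in the gas phase wherever nothing else is named, with each barrier counted from the minimum at the reactant end of the path. By bond order is meant the Wiberg bond order in the IAO basis.

We fix our eyes on Si3 and the two carbons C2 and C4, and the calculation finds that at 23% of the stretch of the path in which the bonds change the electronic energy at B3LYP-D3(BJ)/def2-SVP in the gas phase is 38.0 kcal/mol above the minimum at the reactant end of the path, with Si3-C2 at 2.62 Å (bond order 0.07), Si3-C4 at 2.13 Å (0.61).

Where does the transition state lie? The transition state comes at 51% of the stretch of the path in which the bonds change. Judged by how far the bond changes have come at the transition state, 52% on average (under 40% early, over 60% late), the transition state is central; the per cent of the stretch says where it lies on the way, which is another measure.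

The climb to that saddle point comes out as a 49.5 kcal/mol barrier in electronic energy above the minimum at the reactant end of the path at B3LYP-D3(BJ)/def2-SVP in the gas phase. Beside it we write a 49.3 kcal/mol barrier in electronic energy above the minimum at the reactant end of the path at ωB97M-V/def2-TZVP//B3LYP-D3(BJ)/def2-SVP in the gas phase.

Looking again at Si3-C2 and Si3-C4, we see that at 75% of the stretch of the path in which the bonds change the electronic energy at B3LYP-D3(BJ)/def2-SVP in the gas phase is 41.4 kcal/mol above the minimum at the reactant end of the path, with Si3-C2 at 2.16 Å (bond order 0.57), Si3-C4 at 2.65 Å (0.07). At 75% of that stretch the path is not yet at its end: the energy there lies 32.9 kcal/mol above the minimum at the product end of the path. The step as drawn carries an 8.5 kcal/mol reaction energy in electronic energy between the minima at the two ends of the path at B3LYP-D3(BJ)/def2-SVP in the gas phase.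

And do the two bonds at Si3 change together or one after the other? Along the path Si3-C2 lags behind Si3-C4. At which points of the stretch does each of them reach its midway mark? Si3-C4 is half changed at 33% of the stretch of the path in which the bonds change, and Si3-C2 is half changed at 67% of that stretch. Along the path the bonds change in one stage.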